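A: Take `N#C[C:7]([C:2]1=[C:6]([CH3:8])CCC1)=[O:9]>>N#C/[C:7](=[C:2]1\CCC[C:6]1=[CH2:8])[OH:9]`. The forecaster thought straight away of the cost of breaking H8-C8. It reasoned that H8-O9 would repay only part of that cost at the saddle point.

B: What can be read off the drawing alone?

A: In the reactant the methyl carbon C8 stands on C6. C6 is double-bonded to C2, and C2 carries C7, which holds O9 and the cyano group. The ring of the reactant has five carbons. H8-C8 breaks and H8-O9 forms. C8-C6 and C2-C7 each rise to a double bond, while C6-C2 and C7-O9 each drop to a single bond. As drawn, from left to right, this step is a [1,5] sigmatropic shift of hydrogen from a methyl group, cis to the carbonyl group, to the oxygen of an enone or enal, giving a dienol.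

B: And the cyano group, what was made of it?

A: The forecaster judged that it would help a little and no more. It concluded that nothing in the molecule would drive the barrier down.

B: What picture of the saddle point came with that?

A: The forecaster reasoned that a dienol would lie above a ketone, so the step should be uphill. It inferred a late transition state, with H8-C8 well stretched and H8-O9 already fairly short.

B: Now the calculation. Is there a genuine saddle point?

A: The optimised structure has a single imaginary frequency of 1774i cm-1. H8-C8 makes up 46% of the stretching of the two forming and breaking bonds in the imaginary mode, and H8-O9 makes up 54% of the stretching of the two forming and breaking bonds in the imaginary mode.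

B: Take the carbon side of the moving hydrogen.

A: That side runs from an H8-C8 distance of 1.11 Å at the reactant end of the path to an H8-C8 distance of 1.39 Å at the transition state. The forecast of 1.42 Å for H8-C8 turned out 0.03 Å too long, which counts as a hit.

B: And the oxygen side?

A: The path ends with an H8-O9 distance of 0.97 Å at the product end of the path, and the saddle point has an H8-O9 distance of 1.26 Å at the transition state. The forecast of 1.22 Å for H8-O9 turned out 0.04 Å too short, which counts as a hit.

B: How high is the climb?

A: Energies are given in electronic energy at ωB97M-V/def2-TZVP//B3LYP-D3(BJ)/def2-SVP in the gas phase and a barrier is counted from the minimum at the reactant end of the path, unless something else is named. For the step as a whole the calculation has a 10.0 kcal/mol reaction energy between the minima at the two ends of the path, in electronic energy at ωB97M-V/def2-TZVP//B3LYP-D3(BJ)/def2-SVP in the gas phase. The climb to the saddle point comes to a barrier of 30.9 kcal/mol above the minimum at the reactant end of the path, in electronic energy at ωB97M-V/def2-TZVP//B3LYP-D3(BJ)/def2-SVP in the gas phase. The blind forecast of 38.0 kcal/mol for the barrier in electronic energy above the minimum at the reactant end of the path at ωB97M-V/def2-TZVP//B3LYP-D3(BJ)/def2-SVP in the gas phase turned out 7.1 kcal/mol too high.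

B: What do the bonds look like at the top?

A: The bond orders are of Wiberg's kind, in the IAO basis and the charges are IAO charges, at B3LYP-D3(BJ)/def2-SVP. The moving hydrogen has an H8-C8 bond order of 0.44 at the transition state and an H8-O9 bond order of 0.42. Along the carbon chain stand a C8-C6 bond order of 1.39 and a C6-C2 bond order of 1.32. Toward the oxygen come a C2-C7 bond order of 1.36 and a C7-O9 bond order of 1.36.

B: Does the charge on the hydrogen shift on the way up?

A: The calculation has a charge of 0.15 e on H8 at the reactant end of the path and a charge of 0.27 e on H8 at the transition state. Its two neighbours go with it: the donor carbon shows a charge of -0.40 e on C8 at the reactant end of the path and a charge of -0.44 e on C8 at the transition state. The oxygen shows a charge of -0.38 e on O9 at the reactant end of the path and a charge of -0.42 e on O9 at the transition state.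

B: Is there any intermediate stop along the way?

A: Along the path the bonds change in one stage. At the transition state, H8-C8 and H8-O9 are about equally far along.

B: How far has each bond come, then?

A: H8-C8 has covered 55% of the way to its product bond order at the transition state, and H8-O9 has covered 50% of the way to its product bond order. The two forming and breaking bonds have made 53% of their change in bond order on average. The blind forecast that the transition state would be late does not hold: this is a central transition state.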